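`CC(=O)c1ccc([C:2]2=[C:3](Cl)[C:6](=[O:1])[C:9](=[O:8])[O:4]2)cc1>>CC(=O)c1ccc([C:2]([C:3](Cl)=[C:6]=[O:1])=[O:4])cc1.[C-:9]#[O+:8]`

`Fc1ccccc1[C:2]1=[C:3](Cl)[C:6](=[O:1])[C:9](=[O:8])[O:4]1>>[O+:8]#[C-:9].Fc1ccccc1[C:2](=[O:4])[C:3](Cl)=[C:6]=[O:1]`

Read from left to right, both reactions drawn here are of one class: each is a loss of carbon monoxide from a furan-2,3-dione to an alpha-oxoketene.

The single change between the two structures lies in the aryl group on C2. In the 4-acetylphenyl member that group is a benzene ring with an acetyl group on the ring carbon opposite the point of attachment; in the 2-fluorophenyl member it is a benzene ring with a fluorine atom on a ring carbon adjacent to the point of attachment. Everything else in the two reactants is identical. Each reactant is a five-membered ring with one oxygen atom in it. Its atoms run O4, C2, C3, C6, C9 and back to O4; C2 and C3 are joined by a double bond, C3 bears a chlorine atom, and C6 and C9 carry the carbonyl oxygens O1 and O8. In both members O4-C9 and C9-C6 break, and C9 with O8 departs as carbon monoxide. No bond forms between atoms that were previously unconnected. O4-C2 rises to a double bond, C6-C3 rises to a double bond, C9-O8 rises to a triple bond, and C3-C2 drops to a single bond. The changed group stands on C2, the atom bonded to O4, and O4 is one end of a breaking bond; neither breaking bond touches C2 itself. The other product is the alpha-oxoketene, in which C2 is a ketone carbon bearing the aryl group, and C3, with its chlorine atom, links it to the ketene unit ending in C6 and O1.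

The geometries come from B3LYP-D3(BJ)/def2-SVP for both levels; the barriers are given in electronic energy, in the gas phase; a gap is called only where it is larger than 1.0 kcal/mol; either member's barrier starts from the reactant at its lowest located minimum. At B3LYP-D3(BJ)/def2-SVP one finds a barrier of 35.0 kcal/mol for the 4-acetylphenyl member and of 32.6 kcal/mol for the 2-fluorophenyl member: the 2-fluorophenyl member has the lower barrier, by 2.4 kcal/mol. For the 4-acetylphenyl member the barrier at ωB97M-V/def2-TZVP is 32.6 kcal/mol, for the 2-fluorophenyl member it is 31.2 kcal/mol, a gap of 1.4 kcal/mol with the 2-fluorophenyl member as the lower. From B3LYP-D3(BJ)/def2-SVP to ωB97M-V/def2-TZVP the 4-acetylphenyl member's barrier moves by -2.4 kcal/mol and the 2-fluorophenyl member's by -1.4 kcal/mol: the gap (the 2-fluorophenyl member's barrier less the 4-acetylphenyl member's) goes from -2.4 kcal/mol to -1.4 kcal/mol and so moves by 1.0 kcal/mol. Taking the counted pairs of the class together, 365 pairs of 258 reactions, 0.7 kcal/mol is the median size of a barrier's move and 0.5 kcal/mol that of a gap's; eight of ten gaps move by 1.8 kcal/mol or less; of the 208 pairs whose gap is called at B3LYP-D3(BJ)/def2-SVP, the order at ωB97M-V/def2-TZVP is the same in 181, the reverse in 2 and too close to call in 25; this pair is among those counted. If a further pair of this class is in question, the gap at B3LYP-D3(BJ)/def2-SVP stands for the gap at ωB97M-V/def2-TZVP, give or take 1.8 kcal/mol in eight cases of ten; a single barrier moves further, though by less than twice as much: 0.7 kcal/mol in the median against 0.5 kcal/mol; how true either level is lies outside these numbers. For this pair the gap's move is 1.0 kcal/mol: within the 1.8 kcal/mol that covers eight cases of ten; the 2-fluorophenyl member has the lower barrier at B3LYP-D3(BJ)/def2-SVP and at ωB97M-V/def2-TZVP alike: the order holds.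

How often such an estimate holds was counted on some computed cases of the class; for further cases it may hold less often.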